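`F[C:2]1=[CH:1][CH2:6][N:3]=[N:8][C@H:9]1c1ccccc1>>F/[C:2]([CH:1]=[CH2:6])=[CH:9]/c1ccccc1.[N:3]#[N:8]`

`Cl[C:2]1=[CH:1][CH2:6][N:3]=[N:8][C@@H:9]1c1ccccc1>>Cl/[C:2]([CH:1]=[CH2:6])=[CH:9]/c1ccccc1.[N:3]#[N:8]`

As drawn, from left to right, either reaction is a retro-Diels-Alder loss of dinitrogen from a 3,6-dihydropyridazine to a diene.

The change from one structure to the other is the group on C2: fluorine in the fluoro member, chlorine in the chloro member. Each reactant is a six-membered ring of four carbons and two nitrogens. Around that ring the atoms run C2, C1, C6, N3, N8, C9, and C9 is bonded to C2 to close it. C1-C2 is the carbon-carbon double bond of the ring and N8-N3 its nitrogen-nitrogen double bond; C6 is a methylene carbon, and C9 carries one hydrogen and a phenyl group. In both members, two bonds break: C6-N3 and C9-N8. With them gone, C1-C2 drops to a single bond, C6-C1 rises to a double bond and C2-C9 rises to a double bond. N8-N3 becomes the triple bond of dinitrogen. The halogen stands on C2, an atom that keeps its three neighbours, C1, C9 and the halogen itself, and that lies directly next to C9, one end of the breaking bond C9-N8. The products are dinitrogen, made of N3 and N8, and an open-chain diene with the carbon chain C6, C1, C2, C9 and the phenyl group at its C9 end.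

Both kinds of energy rest on the geometries computed at B3LYP-D3(BJ)/def2-SVP, and the harmonic frequencies are computed there too; the barriers are given at B3LYP-D3(BJ)/def2-SVP, in the gas phase, all of them; two barriers that lie 1.0 kcal/mol or less apart count as too close to call; both members' barriers are counted from the reactant at its lowest located minimum; a free energy here means 298.15 K and an ideal gas at 1 atm for every molecule.

In electronic energy one finds a barrier of 8.2 kcal/mol for the fluoro member and of 9.4 kcal/mol for the chloro member: the fluoro member has the lower barrier, by 1.2 kcal/mol.

In free energy the barrier is 6.8 kcal/mol for the fluoro member and 8.0 kcal/mol for the chloro member: the fluoro member has the lower barrier, by 1.2 kcal/mol.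

Going from electronic energy to free energy, the barrier of the fluoro member moves by -1.4 kcal/mol, that of the chloro member by -1.4 kcal/mol; the gap, the chloro member's barrier less the fluoro member's, stays at +1.2 kcal/mol: unchanged to the tenth.

Among 315 counted pairs that 253 reactions of the class form, 1.8 kcal/mol is the median size of a barrier's move and 0.4 kcal/mol that of a gap's; eight of ten gaps move by 0.7 kcal/mol or less; the order that is called in electronic energy, in 144 pairs, stands in free energy in 120, is turned round in none and is too close to call in 24; this pair is one of those counted.

As for a further pair of this class, carry the gap over from electronic energy to free energy unchanged and allow 0.7 kcal/mol, which covers eight cases of ten; a barrier by itself moves by 1.8 kcal/mol in the median, at least twice as far as a gap (0.4 kcal/mol); none of these numbers says how accurate the harmonic treatment is.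

This pair's own move of the gap, 0.0 kcal/mol, lies within the 0.7 kcal/mol that covers eight cases of ten; the pair's order holds: the fluoro member has the lower barrier in electronic energy and in free energy.

How often such an estimate holds was counted on some computed cases of the class; for further cases it may hold less often.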